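In `[N:2]#[C:4]N` the carbon C4 carries an amino group on one side and a triple bond to the terminal nitrogen N2 on the other. In `[O:6]=[N:9][OH:3]` the central nitrogen N9 holds a double bond to O6 and a single bond to O3, and O3 bears the hydrogen H3. The product `[H]/[N:2]=[C:4](/N)[N+:9](=[O:3])[O-:6]` has a nitro group on C4 and an imine nitrogen N2 that now bears H3. Reading the labelled equation `N[C:4]#[N:2].[OH:3][N:9]=[O:6]>>N/[C:4](=[N:2]/[H])[N+:9]([O-:6])=[O:3]`, N9-C4 forms and N2-H3 forms, while O3-H3 breaks. The bond C4-N2 drops to a double bond, N9-O3 rises to a double bond, and N9-O6 drops to a single bond. Within the nitro group N9 becomes formally positive and O6 formally negative. At the saddle point the reacting atoms C4, N2, H3, O3 and N9 form a ring of five atoms, so the hydrogen passes from oxygen to nitrogen in the same step that joins the two molecules. The saddle point and the minima on both sides of it were optimised at B3LYP-D3(BJ)/def2-SVP in the gas phase, and every other level enters as a single point on those structures. How high is the barrier of this step, and how far does its value differ among the levels applied to it? As a convention for the energies, barriers are counted from the separated molecules; unless something else is named they are given in electronic energy, in the gas phase, at B3LYP-D3(BJ)/def2-SVP. The geometry's own level yields a 7.4 kcal/mol barrier in electronic energy above the separated molecules at B3LYP-D3(BJ)/def2-SVP in the gas phase. What is obtained when the same functional and basis set are used but the dispersion term is left out? The answer is a 10.5 kcal/mol barrier in electronic energy above the separated molecules at B3LYP/def2-SVP//B3LYP-D3(BJ)/def2-SVP in the gas phase; in electronic energy in the gas phase, the change from B3LYP-D3(BJ)/def2-SVP to B3LYP/def2-SVP//B3LYP-D3(BJ)/def2-SVP raises the barrier, counted from the separated molecules, by 3.1 kcal/mol. Next come the two levels with the triple-zeta basis set. One of them returns a 17.1 kcal/mol barrier in electronic energy above the separated molecules at M06-2X/def2-TZVP//B3LYP-D3(BJ)/def2-SVP in the gas phase, and in electronic energy in the gas phase, the change from B3LYP-D3(BJ)/def2-SVP to M06-2X/def2-TZVP//B3LYP-D3(BJ)/def2-SVP raises the barrier, counted from the separated molecules, by 9.6 kcal/mol. The remaining level has a 17.4 kcal/mol barrier in electronic energy above the separated molecules at ωB97M-V/def2-TZVP//B3LYP-D3(BJ)/def2-SVP in the gas phase, and in electronic energy in the gas phase, the change from B3LYP-D3(BJ)/def2-SVP to ωB97M-V/def2-TZVP//B3LYP-D3(BJ)/def2-SVP raises the barrier, counted from the separated molecules, by 10.0 kcal/mol.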